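The reactant `COC(=O)N[CH:8]1[CH:6]=[CH:4][CH:5]=[CH:3]1` is a five-membered carbon ring with two double bonds and one saturated carbon, C8. That carbon carries the hydrogen H8 and the nitrogen of a methyl carbamate group. Its two ring neighbours are C3 and C6, each an end of the diene that runs from C6 through C4 and C5 to C3. In the product `COC(=O)N[C:8]1=[CH:6][CH:4]=[CH:5][CH2:3]1` the hydrogen stands on C3, which has become the saturated ring carbon, while C8 keeps the nitrogen and is now part of a double bond. Two bonds to hydrogen are involved: H8-C8 breaks and H8-C3 forms. In the ring, C8-C6 rises to a double bond and C6-C4 drops to a single bond. Likewise C4-C5 rises to a double bond and C5-C3 drops to a single bond. The whole change is written `COC(=O)N[C@H:8]1[CH:6]=[CH:4][CH:5]=[CH:3]1>>COC(=O)N[C:8]1=[CH:6][CH:4]=[CH:5][CH2:3]1`.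

From the structures one would expect a hydrogen shift between neighbouring ring carbons, with the double bonds moving one position round the ring. The forecaster reasoned that both bonds to H8 belong to one cyclic array of electrons, so that neither should lead and the two would change together. It reasoned that the hydrogen would pass through a bridging arrangement shared between C8 and C3, so that the path should run in one stage through one transition state. The forecaster argued that the ring is small and rigid, so that the hydrogen would have only a short way to travel. It thought that the lone pair of the carbamate nitrogen could assist at C8 as the hydrogen leaves, and that this should bring the barrier down further. The forecaster concluded that the transition state would be central.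

Two conventions are needed for following the path: bond orders are Wiberg bond orders in the IAO basis, and the level is B3LYP-D3(BJ)/def2-SVP in the gas phase and the energies are given in electronic energy, unless something else is named; a barrier is counted from the minimum at the reactant end of the path. The thing to look at on the reactant side is the position of H8 between its two carbons: at 26% of the stretch of the path in which the bonds change the electronic energy at B3LYP-D3(BJ)/def2-SVP in the gas phase is 15.3 kcal/mol above the minimum at the reactant end of the path, with H8-C3 at 1.66 Å (bond order 0.10), H8-C8 at 1.15 Å (0.73). Beyond this point lies the top of the path, where the calculation finds a barrier of 24.9 kcal/mol in electronic energy above the minimum at the reactant end of the path at B3LYP-D3(BJ)/def2-SVP in the gas phase. A single-point energy on the same geometries yields a barrier of 25.5 kcal/mol in electronic energy above the minimum at the reactant end of the path at ωB97M-V/def2-TZVP//B3LYP-D3(BJ)/def2-SVP in the gas phase. On the height of the climb, the blind forecast of 24.0 kcal/mol for the barrier in electronic energy above the minimum at the reactant end of the path at B3LYP-D3(BJ)/def2-SVP in the gas phase came out 0.9 kcal/mol too low, which counts as a hit. As for the location of the saddle point, the transition state lies at 53% of the stretch of the path in which the bonds change, and the blind forecast that the transition state would be central holds: judged by how far the bond changes have come, the transition state is central. On the product side the same two distances to H8 are again what to look at: at 73% of the stretch of the path in which the bonds change the electronic energy at B3LYP-D3(BJ)/def2-SVP in the gas phase is 17.6 kcal/mol above the minimum at the reactant end of the path, with H8-C3 at 1.18 Å (bond order 0.70), H8-C8 at 1.56 Å (0.15). How far along does each bond to hydrogen reach its midpoint of change? For the bond to the new carbon, H8-C3 is half changed at 55% of the stretch of the path in which the bonds change; for the bond to the old one, H8-C8 is half changed at 52% of that stretch. Concerning the sequence of the two: the blind forecast that the two bonds would change together along the path is left without a verdict here. The forecast that the path would run in one stage holds: along the path the bonds change in one stage.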